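I start where the forecaster started. It saw the structures, the bonds that change, the level and the medium. It saw no number of the calculation. I begin with the same drawing.

Here is the step: `O=[N+]([O-])[C:9](=[CH2:6])[CH2:2][O:5][C:1](C(F)(F)F)=[NH:4]>>O=[N+]([O-])[C:9]([CH2:6][NH:4][C:1](C(F)(F)F)=[O:5])=[CH2:2]`.

I read the left side atom by atom. C9 carries the nitro group. C9 is doubly bonded to C6, which is a methylene end. C9 is singly bonded to C2. C2 is joined to O5, and O5 is joined to C1. C1 bears the trifluoromethyl group and a double bond to N4, and N4 carries one hydrogen. Now the right side. N4 is joined to C6, and C1 is doubly bonded to O5. C9 is doubly bonded to C2, and the nitro group still stands on C9.

The step drawn here, read from left to right, is a [3,3]-sigmatropic rearrangement of an allylic imidate to an amide (the Overman type).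

So I list the changes. N4-C6 forms. O5-C2 breaks. C1-O5 rises to a double bond, and N4-C1 drops to a single bond. C2-C9 rises to a double bond, and C9-C6 drops to a single bond. I have the bookkeeping. Now I follow the forecaster's thinking and stop at each guess.

The forecaster reasoned that the change from the imidate carbon-nitrogen double bond to the amide carbonyl would be a strong driving force. It concluded that the transition state would be central. The forecaster expected both partial bonds to be long.

Then it turned to the substituents. The forecaster argued that the trifluoromethyl group on C1 would make N4 a poorer donor toward C6. It argued that the same group would make O5 a better leaving group. It judged that these two effects would roughly cancel. From there it guessed a barrier for the step.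

The nitro group came next. The forecaster thought that this group would slightly slow bond formation at C6, which is probably mistaken, since the group makes C6 the electrophilic end of the alkene. It reasoned that the group would also stabilise partial negative character across the allyl fragment as O5 departs, but it mistook the polarity: the departure of O5 in itself leaves partial positive character there. It concluded that O5-C2 should be stretched further than N4-C6 is compressed. It guessed a length for each of these two bonds.

That is the whole forecast. I turn to the calculation and take one question at a time.

Energies need a convention, and I fix it now: energies are given in electronic energy at ωB97X-D/def2-TZVP//B3LYP-D3(BJ)/def2-SVP in the gas phase and a barrier is counted from the reactant at its lowest located minimum, unless something else is named.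

The two ends of the path come first. Between them the calculation places a -20.7 kcal/mol reaction energy at ωB97X-D/def2-TZVP//B3LYP-D3(BJ)/def2-SVP in the gas phase, in electronic energy, between the reactant and the product, each at its lowest located minimum.

Next comes the height of the pass. The saddle point stands at a 25.4 kcal/mol barrier at ωB97X-D/def2-TZVP//B3LYP-D3(BJ)/def2-SVP in the gas phase, in electronic energy, above the reactant at its lowest located minimum. The blind forecast of 27.0 kcal/mol for the barrier in electronic energy above the reactant at its lowest located minimum at ωB97X-D/def2-TZVP//B3LYP-D3(BJ)/def2-SVP in the gas phase was 1.6 kcal/mol too high, which counts as a hit.

I move on to the geometry of that saddle point. The reacting atoms form a ring of six atoms, and the ring is a chair.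

I take the forming bond now. The optimised structure has N4-C6 measuring 1.88 Å at the transition state, and the path ends with N4-C6 measuring 1.45 Å at the product end of the path. The blind forecast of 2.15 Å for N4-C6 at the transition state was 0.27 Å too long.

The breaking bond is next. The path opens with O5-C2 measuring 1.44 Å at the reactant end of the path, and the saddle point has O5-C2 measuring 1.54 Å at the transition state. The forecast of 2.05 Å for O5-C2 was 0.51 Å too long.

Lengths are done. Now I want the electrons. The bond orders are of Wiberg's kind, in the IAO basis and the charges are IAO charges, at B3LYP-D3(BJ)/def2-SVP.

I look at the charges atom by atom, each at both places. The nitrogen has N4 with a charge of -0.48 e at the reactant end of the path and N4 with a charge of -0.36 e at the transition state. The methylene end has C6 with a charge of -0.22 e at the reactant end of the path and C6 with a charge of -0.12 e at the transition state. The oxygen has O5 with a charge of -0.31 e at the reactant end of the path and O5 with a charge of -0.30 e at the transition state. The allylic carbon has C2 with a charge of -0.06 e at the reactant end of the path and C2 with a charge of -0.06 e at the transition state.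

Now the bond orders. The two bonds drawn as forming and breaking show a bond order of 0.49 for N4-C6 and a bond order of 0.76 for O5-C2. Around C1 the calculation has a bond order of 1.27 for C1-O5 and a bond order of 1.65 for N4-C1. Along the carbon chain it has a bond order of 1.10 for C2-C9 and a bond order of 1.36 for C9-C6.

Where does that leave each bond on its road from reactant to product? N4-C6 stands at 50% of its change in bond order. O5-C2 stands at 16% of its change in bond order. At the transition state, O5-C2 is less advanced than N4-C6. The forecaster's guess that O5-C2 would be stretched further than N4-C6 is compressed does not hold. Along the path the bonds change in one stage. On average the two forming and breaking bonds stand at 33% of their change in bond order at the transition state. The blind forecast that the transition state would be central does not hold: the saddle point is early.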